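`COC(=O)C[C:8]#[N+:1][N-:7][CH:6]=[CH2:2]`

C8-C2 is the new bond to make in `COC(=O)C[C:8]#[N+:1][N-:7][CH:6]=[CH2:2]>>COC(=O)C[C:8]1=[N:1][N:7]=[CH:6][CH2:2]1`, while C8-N1, C6-C2 and N7-C6 have to change their bond order. The step drawn here, read from left to right, is a 1,5-electrocyclisation of an N-vinyl nitrile imine. The starting molecule holds an open chain of five atoms, running C8, N1, N7, C6, C2. C8 is the carbon of the nitrile imine unit: it has a triple bond to N1 and a single bond to a methylene group that leads on to a methyl ester. C8 itself carries no hydrogen. N1 bears the formal plus charge and has N7 as its other neighbour. N7 bears the formal minus charge and carries the vinyl group. In that vinyl group C6 is the inner carbon, with one hydrogen and a double bond to C2, and C2 is the methylene end, with two hydrogens. The two ends of the chain are C8 and C2, and these are the atoms that have to meet. On the way to the product, C8-N1 drops to a double bond, C6-C2 drops to a single bond, and N7-C6 rises to a double bond. N7-N1 is drawn as a single bond on both sides. No hydrogen moves in the drawing, and the ester group is drawn the same on both sides. What is new in the product `COC(=O)C[C:8]1=[N:1][N:7]=[CH:6][CH2:2]1` is a neutral five-membered ring of C8, N1, N7, C6 and C2: the formal charges are gone, C2 is now a ring methylene between C8 and C6, and C8 keeps the side chain with the ester.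

On geometries from B3LYP-D3(BJ)/def2-SVP throughout: electronic energies in the gas phase, with barriers from the reactant at its lowest located minimum. This step's barrier reads 16.8 kcal/mol at B3LYP-D3(BJ)/def2-SVP and 13.1 kcal/mol at ωB97M-V/def2-TZVP, a move by -3.7 kcal/mol. Among the 99 steps of its class computed alike the median move is -3.3 kcal/mol; between -4.6 kcal/mol and -2.9 kcal/mol lie eight of ten: this step lies inside that span. The barrier at B3LYP-D3(BJ)/def2-SVP with the class's median added came within 1.3 kcal/mol of the barrier at ωB97M-V/def2-TZVP in eight of ten or more of these steps: allow for as much on a next step of the class. For this step too the sum came within the allowance: 13.5 kcal/mol, 0.4 kcal/mol from its barrier at ωB97M-V/def2-TZVP; with nothing added the two barriers lie 3.7 kcal/mol apart; this step is itself among the 99 steps counted.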